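In `OC[C@H:2]([C:1]#[CH:8])[OH:4]>>OC[CH:2]=[C:1]=[CH:8][OH:4]` the bond to be made is O4-C8 and the bond to be broken is C2-O4. What changes in this step is this: a carbon-oxygen bond forms, a carbon-oxygen bond breaks, a carbon-carbon single bond becomes a double bond and a carbon-carbon triple bond becomes a double bond; the class of this step holds steps that start from one molecule, taken from two public data sets and computed anew, that share one pattern of such changes with it. Membership goes by the changing bonds and by which of them share an atom, not by what else the molecule bears; the largest member has 8 non-hydrogen atoms. The reactant is a four-carbon diol that ends in a terminal alkyne, with C1-C8 as its triple bond. C2 is its one stereocentre and bears a hydrogen, the hydroxyl oxygen O4, a hydroxymethyl group and the alkyne carbon C1. C8 carries one hydrogen, and C1 carries none, being bonded to C2 and C8 alone. O4 is a hydroxyl oxygen with its own hydrogen. C2 and C8 are the two ends of a three-carbon unit with C1 between them. C1-C8 drops to a double bond and C2-C1 rises to a double bond in the same step. At the saddle point the reacting atoms O4, C2, C1 and C8 form a ring of four atoms. The product is an allene with C1 as its central carbon, double-bonded to both neighbours; C2 now bears a hydrogen and the hydroxymethyl group, and C8 bears a hydrogen and the hydroxyl group. The two barriers told here count from the minimum at the reactant end of the path; in this class one molecule passes through the saddle point; all at B3LYP-D3(BJ)/def2-SVP in the gas phase, the geometries and harmonic frequencies too. Vibrations keep half a quantum each even at absolute zero: the zero-point energy; its change on the way to the saddle point goes into the barrier. With zero-point energy the barrier of this step reads 63.3 kcal/mol, in electronic energy 65.2 kcal/mol: they differ by the correction, -1.9 kcal/mol. -1.7 kcal/mol is the median correction over 33 of the class's steps, and -2.1 kcal/mol to -1.5 kcal/mol holds four in five of them; the step told here lies inside that range. With only the electronic barrier of a further step in hand: take off 1.7 kcal/mol, keep 0.4 kcal/mol as margin; at least four of five counted steps lay inside. Tried on this step: 65.2 kcal/mol with 1.7 kcal/mol taken off comes to 63.5 kcal/mol; the calculation gives 63.3 kcal/mol: 0.2 kcal/mol off, inside the margin.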